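Let us put the step on the board: `CC[C:9](=[O:7])/[CH:8]=[C:2](/C)[O:3][C:6](=O)c1ccncc1>>CC/[C:9]([O:7][C:6](=O)c1ccncc1)=[CH:8]/[C:2](C)=[O:3]`. C6 is an ester carbonyl carbon and carries the pyridine ring. It is bonded to O3, which sits on C2, and C2 also carries a methyl group. C8 bears one hydrogen and links C2 to C9. C9 carries an ethyl group and the ketone oxygen O7.

Comparing the two sides, we see that O7-C6 forms and O3-C6 breaks. C9-C8 rises to a double bond and C8-C2 drops to a single bond. C2-O3 rises to a double bond and O7-C9 drops to a single bond. The step drawn here, read from left to right, is a 1,5-shift of an acyl group between the two oxygens of an enol ester of a 1,3-dicarbonyl compound.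

What barrier should this step have, from the structures alone? The forecaster pictured a roughly tetrahedral arrangement at C6 with O7 approaching as O3 recedes. It reasoned that the attacking atom was only a ketone oxygen and that C6 was a conjugated ester carbon. The forecaster expected the pyridine ring to make C6 somewhat more electrophilic and to ease the transfer a little. The forecaster reasoned that both sides were isomeric enol esters with the methyl and ethyl groups trading roles. It thought the changes between the two sides should almost cancel. The step should then be essentially thermoneutral and very slightly downhill.

Now we turn from the structures to the calculation. Energies are given in electronic energy at ωB97M-V/def2-TZVP//B3LYP-D3(BJ)/def2-SVP in the gas phase, unless something else is named, and a barrier is counted from the reactant at its lowest located minimum. For the climb to the saddle point, the calculation finds a barrier in electronic energy above the reactant at its lowest located minimum at ωB97M-V/def2-TZVP//B3LYP-D3(BJ)/def2-SVP in the gas phase that comes to 15.2 kcal/mol. The blind forecast of 30.0 kcal/mol for the barrier in electronic energy above the reactant at its lowest located minimum at ωB97M-V/def2-TZVP//B3LYP-D3(BJ)/def2-SVP in the gas phase was 14.8 kcal/mol too high.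

Let us keep the saddle point and the minima on both sides and vary the level alone. The barrier in electronic energy above the reactant at its lowest located minimum in the gas phase, always with the saddle point and the minima on both sides as optimised at B3LYP-D3(BJ)/def2-SVP, comes to 14.5 kcal/mol at B3LYP-D3(BJ)/def2-SVP, 13.8 kcal/mol at B3LYP-D3(BJ)/6-31G(d), 17.6 kcal/mol at M06-2X/def2-TZVP, 16.1 kcal/mol at ωB97X-D/def2-SVP and 15.2 kcal/mol at ωB97M-V/def2-TZVP. We can take each of these in turn against the level that supplied the geometries. Set against B3LYP-D3(BJ)/def2-SVP, B3LYP-D3(BJ)/6-31G(d)//B3LYP-D3(BJ)/def2-SVP moves the barrier, counted from the reactant at its lowest located minimum, by 0.7 kcal/mol, which counts as about the same, both in electronic energy in the gas phase. Next on the board, set against B3LYP-D3(BJ)/def2-SVP, M06-2X/def2-TZVP//B3LYP-D3(BJ)/def2-SVP raises the barrier, counted from the reactant at its lowest located minimum, by 3.1 kcal/mol, both in electronic energy in the gas phase. For our third comparison, set against B3LYP-D3(BJ)/def2-SVP, ωB97X-D/def2-SVP//B3LYP-D3(BJ)/def2-SVP raises the barrier, counted from the reactant at its lowest located minimum, by 1.6 kcal/mol, both in electronic energy in the gas phase.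

The continuum media come last, in two pairs. In the first pair, going from the gas phase to a conductor-like polarizable continuum model of acetonitrile at B3LYP-D3(BJ)/def2-SVP, in electronic energy, moves the barrier, counted from the reactant at its lowest located minimum, by 0.3 kcal/mol, which counts as about the same, and going from the gas phase to the SMD (solvation model based on density) continuum model of acetonitrile at B3LYP-D3(BJ)/def2-SVP, in electronic energy, moves the barrier, counted from the reactant at its lowest located minimum, by 0.5 kcal/mol, which counts as about the same. In the second pair, going from the gas phase to a conductor-like polarizable continuum model of toluene at B3LYP-D3(BJ)/def2-SVP, in electronic energy, moves the barrier, counted from the reactant at its lowest located minimum, by 0.2 kcal/mol, which counts as about the same, and going from the gas phase to the SMD (solvation model based on density) continuum model of toluene at B3LYP-D3(BJ)/def2-SVP, in electronic energy, moves the barrier, counted from the reactant at its lowest located minimum, by 0.3 kcal/mol, which counts as about the same.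

That leaves the question of where the step leads. On the balance between the two sides, the blind forecast of -0.5 kcal/mol for the reaction energy in electronic energy between the separate, relaxed molecules of the two sides at ωB97M-V/def2-TZVP//B3LYP-D3(BJ)/def2-SVP in the gas phase was 0.9 kcal/mol too low, which counts as a hit. We write down a reaction energy of 0.4 kcal/mol in electronic energy between the minima at the two ends of the path at ωB97M-V/def2-TZVP//B3LYP-D3(BJ)/def2-SVP in the gas phase. Beside it stands a reaction energy of 0.4 kcal/mol in electronic energy between the separate, relaxed molecules of the two sides at ωB97M-V/def2-TZVP//B3LYP-D3(BJ)/def2-SVP in the gas phase. We add a reaction energy of 0.5 kcal/mol in electronic energy between the minima at the two ends of the path at B3LYP-D3(BJ)/def2-SVP in the gas phase.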